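Start with what sits on the reacting atoms: `CO[C:6](=O)[CH-:5][N+:7](C)(C)[CH2:1]/[CH:4]=[CH:9]/C(F)(F)F>>CO[C:6](=O)[C@H:5]([N:7](C)C)[C@H:9](C(F)(F)F)[CH:4]=[CH2:1]`. C5 carries the ester group and a formal negative charge, and it is bonded to N7. That nitrogen carries a formal positive charge and two methyl groups, and it also holds C1, a methylene end. C1 is joined to C4, C4 is double-bonded to C9, and C9 bears the trifluoromethyl group.

What has to change? C9-C5 forms and C1-N7 breaks. C4-C1 rises to a double bond and C9-C4 drops to a single bond.

As drawn, from left to right, this step is a [2,3]-sigmatropic rearrangement of an allylic sulfonium or ammonium ylide.

What would you expect from these structures? The forecaster reasoned that the ester group would spread the negative charge on C5 and raise the barrier. The forecaster thought that the trifluoromethyl group would leave C9 electron-poor and ease the attack there. And the overall energy of the step? The forecaster reasoned that charge neutralization would dominate it. It expected the strong new carbon-carbon bond to help and the lost conjugation with the ester to cost a little.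

So how high is the climb? Unless the sentence names something else, read every energy as electronic energy at ωB97M-V/def2-TZVP on geometries from B3LYP-D3(BJ)/def2-SVP in the gas phase and every barrier as measured from the minimum at the reactant end of the path. The calculation gives a 10.0 kcal/mol barrier at ωB97M-V/def2-TZVP//B3LYP-D3(BJ)/def2-SVP in the gas phase, in electronic energy, above the minimum at the reactant end of the path. On the height of this climb, the blind forecast of 18.0 kcal/mol for the barrier in electronic energy above the minimum at the reactant end of the path at ωB97M-V/def2-TZVP//B3LYP-D3(BJ)/def2-SVP in the gas phase lies 8.0 kcal/mol over the calculated value.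

Is that the only number you can quote for the same saddle point? Take zero-point energy on board and you arrive at an 8.7 kcal/mol barrier at ωB97M-V/def2-TZVP//B3LYP-D3(BJ)/def2-SVP in the gas phase, in electronic energy with zero-point energy, above the minimum at the reactant end of the path. Enthalpy comes next, with an 8.6 kcal/mol barrier at ωB97M-V/def2-TZVP//B3LYP-D3(BJ)/def2-SVP in the gas phase, in enthalpy, above the minimum at the reactant end of the path. Free energy then brings an 8.9 kcal/mol barrier at ωB97M-V/def2-TZVP//B3LYP-D3(BJ)/def2-SVP in the gas phase, in free energy (harmonic, 1 atm), above the minimum at the reactant end of the path.

What is the treatment of low modes after Grimme? Each vibration's entropy is placed between that of a harmonic oscillator and that of a free rotor, and the softer the vibration, the closer it sits to the rotor, while zero-point energy and enthalpy stay harmonic. With that treatment you read an 8.9 kcal/mol barrier at ωB97M-V/def2-TZVP//B3LYP-D3(BJ)/def2-SVP in the gas phase, in free energy (low modes after Grimme, 1 atm), above the minimum at the reactant end of the path. Now take the other standard state, and you have an 8.9 kcal/mol barrier at ωB97M-V/def2-TZVP//B3LYP-D3(BJ)/def2-SVP in the gas phase, in free energy (low modes after Grimme, 1 M), above the minimum at the reactant end of the path. The harmonic treatment there stands at an 8.9 kcal/mol barrier at ωB97M-V/def2-TZVP//B3LYP-D3(BJ)/def2-SVP in the gas phase, in free energy (harmonic, 1 M), above the minimum at the reactant end of the path.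

Where does the step lead? The calculation shows a reaction energy of -38.7 kcal/mol at B3LYP-D3(BJ)/def2-SVP in the gas phase, in electronic energy, between the minima at the two ends of the path. It also shows a reaction energy of -38.3 kcal/mol at ωB97M-V/def2-TZVP//B3LYP-D3(BJ)/def2-SVP in the gas phase, in electronic energy, between the minima at the two ends of the path. The blind forecast of -35.0 kcal/mol for the reaction energy in electronic energy between the minima at the two ends of the path at ωB97M-V/def2-TZVP//B3LYP-D3(BJ)/def2-SVP in the gas phase lies 3.3 kcal/mol over the calculated value.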